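`C[CH2:4][CH2:5]CC(O)(O)[CH:2]=[O:9]>>C[CH:4]1[O:9][CH:2]1C(O)(O)C[CH3:5]`

The open chain bears an aldehyde group next to a carbon with two hydroxyl groups; the product holds an epoxide ring of three atoms and an ethyl end. C5-H4, C4-C2 and C4-O9 form, while C4-H4 and C5-C4 break. Of these, has the new carbon-carbon bond between the aldehyde carbon and the chain carbon next to the terminal methyl group come furthest at the transition state?

Bond by bond, the Wiberg order (IAO basis, at B3LYP-D3(BJ)/def2-SVP) at the reactant end of the path, then at the transition state, then at the product end: C5-H4 0.00, 0.40, 0.97; C4-C2 0.00, 0.72, 0.98; C4-O9 0.00, 0.11, 0.91; C4-H4 0.95, 0.44, 0.00; C5-C4 1.01, 0.51, 0.00; C2-O9 1.91, 1.33, 0.93.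

C4-C2 joins the aldehyde carbon to the methyl-bearing chain carbon, and C4-O9 closes the epoxide at that same carbon: among the bonds that form or break the one furthest along at the transition state is C4-C2, which forms, at 73% of its change in bond order; the one least far along is C4-O9, which forms, at 12%.

The synchronicity at the transition state is 0.79: it is counted only over the bonds that form or break (C5-H4, C4-C2, C4-O9, C4-H4 and C5-C4), not over those that only change their order, and 1 would mean that all of them have gone through the same share of their change in bond order.

Atom by atom, the IAO charge, at B3LYP-D3(BJ)/def2-SVP, in e at the reactant end of the path, the transition state, the product end: H4 0.12, 0.26, 0.12; C4 -0.22, -0.16, 0.08; C2 0.23, 0.13, 0.03; O9 -0.37, -0.64, -0.41; C5 -0.23, -0.20, -0.38.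

O9 is the carbonyl oxygen of the aldehyde group and becomes the ring oxygen; H4 is the hydrogen that passes from the methyl-bearing carbon to the neighbouring methylene carbon. In the calculation, at the transition state O9 is more negative than at the reactant end of the path, by 0.27 e, and than at the product end, by 0.23 e; at the transition state H4 is more positive than at the reactant end of the path, by 0.14 e, and than at the product end, by 0.14 e.

Summed without regard to sign, the charge on the named atoms is larger at the transition state than at either end of the path.

The Wiberg orders of an atom's own changing bonds, summed at the reactant end of the path, then at the transition state, then at the product end: O9 (C4-O9 and C2-O9): 1.91, 1.44, 1.84, with its lowest value at the transition state; H4 (C5-H4 and C4-H4): 0.95, 0.84, 0.97, with its lowest value at the transition state.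

Where a labelled atom with two or more changing bonds is more negative at the transition state than at either end of the path, the sum of these bonds' orders is lowest at the transition state, by 0.10 or more against both ends, in 95 of every 100 such atoms in the steps computed for this set as this one was, neither lowest nor highest by that much in 5, and highest in 0; O9 belongs to the 95 with the lowest sum at the transition state.

For this step from the aldehyde to the epoxide, the calculation gives a barrier in electronic energy above the minimum at the reactant end of the path at ωB97M-V/def2-TZVP//B3LYP-D3(BJ)/def2-SVP in the gas phase that comes to 89.8 kcal/mol.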